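Which bonds have to be made and broken in `CC(C)Oc1ccc([N:4]2[CH2:3][C:5]2(C#N)C#N)cc1>>CC(C)Oc1ccc([N+:4](=[CH2:3])[C-:5](C#N)C#N)cc1`? C5-C3 breaks, and N4-C3 rises to a double bond. No new connection appears between atoms that were apart, and no hydrogen changes its place.

What does the starting structure contain? The reactant `CC(C)Oc1ccc([N:4]2[CH2:3][C:5]2(C#N)C#N)cc1` has a three-membered ring with one nitrogen and two carbons. The atoms of that ring are N4, the methylene carbon C3, and C5. C5 carries two cyano groups, and N4 carries an aryl ring with an isopropoxy group para to N4. As drawn, no atom of this structure bears a formal charge.

What does the ring become? Loss of C5-C3 opens it, so the three atoms form an open chain with N4 in the middle, C3 at one end and C5 at the other. The product `[CH2:3]=[N+:4](c1ccc(OC(C)C)cc1)[C-:5](C#N)C#N` shows this chain: C3 is a methylene end joined to N4 by a double bond, N4 still carries the aryl ring, and C5 still carries both cyano groups.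

Where do the formal charges stand in the product? N4 bears a formal positive charge and C5 a formal negative one, while C3 bears none. The structure as a whole stays neutral, as the reactant is.

What stays untouched? The isopropoxy group, the aryl ring and the two cyano groups keep all their bonds as drawn, and the whole change sits on N4, C3 and C5.

How high is the barrier on the way from the closed ring to the open chain?

Each number in a solvent rests on single points at the gas-phase geometries, in electronic energy at B3LYP-D3(BJ)/def2-SVP, and is set against the gas phase; the barrier is counted from the minimum at the reactant end of the path; up to 0.5 kcal/mol counts as about the same. The calculation finds a barrier of 23.7 kcal/mol in the gas phase.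

With the conductor-like model, acetonitrile lowers the barrier by 1.8 kcal/mol; toluene lowers it by 0.8 kcal/mol. With SMD, acetonitrile lowers the barrier by 1.7 kcal/mol; toluene lowers it by 1.2 kcal/mol. The conductor-like model and SMD lie within 0.5 kcal/mol of each other in the barrier, for each solvent.

By charge is meant the IAO charge. The labelled atoms are N4, the nitrogen bearing the aryl ring, C3, the methylene carbon, and C5, the carbon bearing the two cyano groups; at them C5-C3 breaks and N4-C3 rises to a double bond. At the transition state the labelled atoms bear 0.14 e less charge, signs aside, than at the reactant end of the path. Of every 100 steps computed alike whose labelled atoms bear over 0.10 e less charge, signs aside, at the transition state, acetonitrile in the conductor-like model lowers the barrier in 31, leaves it about the same in 35 and raises it in 34: this step is one of the 31 with the lower barrier; in SMD acetonitrile lowers this step's barrier. This step's gas-phase barrier is better taken from ωB97M-V/def2-TZVP, which on the same geometries gives 31.6 kcal/mol.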